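`O=[C:7]([CH:9]=[N+:8]=[N-:1])[CH2:6]c1ccco1`

In this step C6-C9 forms, while C6-C7 and C9-N8 break. C7-C9 rises to a double bond, and N8-N1 rises to a triple bond. The reactant is `O=[C:7]([CH:9]=[N+:8]=[N-:1])[CH2:6]c1ccco1`. In it, C7 carries the carbonyl oxygen, the methylene carbon C6 and the diazo carbon C9, and C6 also carries the five-membered furan ring. N8 bears a formal positive charge and N1 a formal negative one. Across the arrow, C6 is bonded to C7 in the reactant and to C9 in the product, and the furan ring stays on C6. The products are `[N:1]#[N:8]`, which holds N1 and N8, and the ketene `O=[C:7]=[CH:9][CH2:6]c1ccco1`, in which C7 is bonded to its oxygen and to C9 alone.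

The saddle point of this step and the minima on both sides were optimised at B3LYP-D3(BJ)/def2-SVP in gas phase. Every other level in this discussion is a single-point energy on those same structures. How high is the barrier at the geometry's own level? How far does that number differ at each of the other levels, and in which direction? What does each level give for the reaction energy? What follows is electronic energy at B3LYP-D3(BJ)/def2-SVP in the gas phase wherever nothing else is named, with each barrier counted from the reactant at its lowest located minimum.

The shifts come first, beginning with the two levels that differ from the geometry's own level in basis set alone. Going from B3LYP-D3(BJ)/def2-SVP to B3LYP-D3(BJ)/6-31G(d)//B3LYP-D3(BJ)/def2-SVP, in electronic energy in the gas phase, lowers the barrier, counted from the reactant at its lowest located minimum, by 3.2 kcal/mol. A second change of basis set comes next: going from B3LYP-D3(BJ)/def2-SVP to B3LYP-D3(BJ)/def2-TZVP//B3LYP-D3(BJ)/def2-SVP, in electronic energy in the gas phase, lowers the barrier, counted from the reactant at its lowest located minimum, by 5.3 kcal/mol. The remaining level differs from the geometry's own in both functional and basis set: going from B3LYP-D3(BJ)/def2-SVP to ωB97X-D/6-311+G(d,p)//B3LYP-D3(BJ)/def2-SVP, in electronic energy in the gas phase, lowers the barrier, counted from the reactant at its lowest located minimum, by 3.4 kcal/mol.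

Now the barriers themselves, taken in the same order of levels, with the geometry's own level at the head. Keeping the structures of the saddle point and of the minima on both sides as B3LYP-D3(BJ)/def2-SVP gave them, the barrier in electronic energy above the reactant at its lowest located minimum in the gas phase is 43.9 kcal/mol at B3LYP-D3(BJ)/def2-SVP, 40.7 kcal/mol at B3LYP-D3(BJ)/6-31G(d), 38.7 kcal/mol at B3LYP-D3(BJ)/def2-TZVP and 40.5 kcal/mol at ωB97X-D/6-311+G(d,p). These numbers describe this one saddle point, each tied to the level named with it.

The same four levels can be asked about the products, set against the reactant. The calculation arrives at a -20.6 kcal/mol reaction energy in electronic energy between the separate, relaxed molecules of the two sides at B3LYP-D3(BJ)/def2-SVP in the gas phase. With the first of the other basis sets the figure is a -21.7 kcal/mol reaction energy in electronic energy between the separate, relaxed molecules of the two sides at B3LYP-D3(BJ)/6-31G(d)//B3LYP-D3(BJ)/def2-SVP in the gas phase. With the second it is a -26.4 kcal/mol reaction energy in electronic energy between the separate, relaxed molecules of the two sides at B3LYP-D3(BJ)/def2-TZVP//B3LYP-D3(BJ)/def2-SVP in the gas phase. The level that differs in both functional and basis set yields a -28.6 kcal/mol reaction energy in electronic energy between the separate, relaxed molecules of the two sides at ωB97X-D/6-311+G(d,p)//B3LYP-D3(BJ)/def2-SVP in the gas phase.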